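`Br[c:5]1o[cH:4][cH:1][cH:9]1.CC(=O)/[CH:6]=[CH:2]/Cl`

Look at the board: on the partner `CC(=O)/[CH:6]=[CH:2]/Cl`, C6 carries the acetyl group and C2 carries a chlorine. On the furan ring, C4 carries a hydrogen and sits next to the ring oxygen. C5, on the other side of that oxygen, carries the group that changes from member to member. The bromo member starts from `Brc1ccco1`, the ethyl member from `CCc1ccco1`, the chloro member from `Clc1ccco1` and the methoxy member from `COc1ccco1`. We write the whole change once, for the bromo member: `Br[c:5]1o[cH:4][cH:1][cH:9]1.CC(=O)/[CH:6]=[CH:2]/Cl>>CC(=O)[C@@H:6]1[C@:5]2(Br)O[C@@H:4]([CH:1]=[CH:9]2)[C@H:2]1Cl`.

In every member two bonds form, C5-C6 and C4-C2. C9-C1 rises to a double bond, and C5-C9, C1-C4 and C6-C2 each drop to a single bond. At the transition state the reacting atoms form a ring of six atoms: C5, C9, C1, C4, C2 and C6. The ring oxygen stays as a bridge between C5 and C4.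

What differs sits directly on a reacting atom, on C5, the carbon that meets C6. As drawn, the members fall into three kinds by the atom bonded to C5: a halogen in the bromo and chloro members, a carbon in the ethyl member, an oxygen in the methoxy member. In the methoxy product, C5 holds two oxygens.

What should that group do to the climb? The forecaster reasoned that the furan would be the electron-rich partner and that the dienophile would be the electron-poor one. The forecaster argued that the transition state should be reached more easily the more density the ring could push toward the dienophile. It reasoned that the methoxy group would be the strongest donor and would give the lowest barrier. It judged that the ethyl group would be a mild donor and would come second. The forecaster expected that the two halogens would slow the reaction relative to the ethyl member. It thought that bromine would drain less density from the ring than chlorine and that the bromo member would sit below the chloro member. The forecaster expected that the chloro member would have the highest barrier of the four.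

Before any energy goes on the board, we settle the terms: what follows is electronic energy at ωB97M-V/def2-TZVP on geometries from B3LYP-D3(BJ)/def2-SVP in the gas phase wherever nothing else is named, with each barrier counted from the separated molecules. Each member's transition state is the exo one; the endo paths are not compared here. As for the four climbs, the blind forecast that the barriers would rise in the order the methoxy member, the ethyl member, the bromo member and the chloro member holds as far as the calculation tells them apart: in rising order of the barrier in electronic energy above the separated molecules at ωB97M-V/def2-TZVP//B3LYP-D3(BJ)/def2-SVP in the gas phase: the methoxy member, 13.8 kcal/mol; the ethyl member, 17.9 kcal/mol; the chloro member, 19.9 kcal/mol, and the bromo member, 20.2 kcal/mol, about the same. The calculation spans a range of 6.4 kcal/mol between the lowest and the highest value of the barrier in electronic energy above the separated molecules at ωB97M-V/def2-TZVP//B3LYP-D3(BJ)/def2-SVP in the gas phase in the series.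

Now we take one quantity at a time, and we start with the product. In rising order of the reaction energy in electronic energy between the separate, relaxed molecules of the two sides at ωB97M-V/def2-TZVP//B3LYP-D3(BJ)/def2-SVP in the gas phase: the methoxy member, -18.3 kcal/mol; the chloro member, -16.0 kcal/mol, and the bromo member, -15.8 kcal/mol, about the same; the ethyl member, -13.8 kcal/mol. Does the reaction energy go along with the barrier here?

Among the four members, in three of the five pairs that differ in both, the lower barrier in electronic energy above the separated molecules at ωB97M-V/def2-TZVP//B3LYP-D3(BJ)/def2-SVP in the gas phase goes with the lower reaction energy between the separate, relaxed molecules of the two sides, in the other two with the higher: the two do not go one way together.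

Next we look at the two new bonds at the transition state. The charges are IAO charges and the bond orders are of Wiberg's kind, in the IAO basis, at B3LYP-D3(BJ)/def2-SVP. We take C5-C6 on its own. In rising order of the share of its change in bond order that C5-C6 has made at the transition state: the methoxy member, 13%; the ethyl member, 24%, and the bromo member, 28%, and the chloro member, 29%, about the same. Then we write the other new bond beside it, two members to a line. C4-C2 stands at 56% of its change in bond order at the transition state of the bromo member, and C4-C2 stands at 60% of its change in bond order at the transition state of the ethyl member. C4-C2 stands at 55% of its change in bond order at the transition state of the chloro member, and C4-C2 stands at 57% of its change in bond order at the transition state of the methoxy member.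

Two members get a mark of their own on the board. For the methoxy member, the transition state of the methoxy member is early, and at the transition state of the methoxy member, C4-C2 is further along than C5-C6. For the bromo member, the transition state of the bromo member is central, and C4-C2 is further along than C5-C6 at the transition state of the bromo member.

We stay at the transition state and take a ruler to the same bond. The optimised structures have C4-C2 measuring 1.88 Å at the transition state of the ethyl member and C4-C2 measuring 1.90 Å at the transition state of the methoxy member. Beside them go C4-C2 measuring 1.93 Å at the transition state of the bromo member and C4-C2 measuring 1.94 Å at the transition state of the chloro member. And the C4-C2 distance at the transition state, how does it stand beside the barrier?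

Among the four members, in every pair that differs in both, the lower barrier in electronic energy above the separated molecules at ωB97M-V/def2-TZVP//B3LYP-D3(BJ)/def2-SVP in the gas phase goes with the shorter C4-C2 distance at the transition state; in two further pairs the barrier differs though that distance does not.

Now the charges on C6 and on C5. In rising order of the charge on C6 at the transition state: the methoxy member, -0.30 e; the ethyl member, -0.26 e, and the bromo member, -0.24 e, and the chloro member, -0.24 e, about the same. In rising order of the charge on C5 at the transition state: the bromo member, 0.12 e; the chloro member, 0.17 e; the ethyl member, 0.25 e; the methoxy member, 0.44 e. How does the charge on C5 at the transition state stand beside the barrier?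

Among the four members, in every pair that differs in both, the lower barrier in electronic energy above the separated molecules at ωB97M-V/def2-TZVP//B3LYP-D3(BJ)/def2-SVP in the gas phase goes with the more positive charge on C5 at the transition state.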